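`C[C:8]#[N+:1][O-:7].CN(C)/[CH:9]=[CH:3]/C=O`

The ring of five atoms in which the bonds change runs from C8 through N1 and O7 to C9 and C3, and closes back at C8. The three-atom unit of this ring belongs to acetonitrile oxide, `C[C:8]#[N+:1][O-:7]`. A methyl group stands on C8, C8 is triply bonded to N1, and N1 is singly bonded to O7; as drawn, N1 bears a positive formal charge and O7 a negative one. The two-atom unit is the carbon-carbon double bond of the enal `CN(C)/[CH:9]=[CH:3]/C=O`. C9 carries a dimethylamino group, attached through its nitrogen, and one hydrogen. C3 carries a formyl group and one hydrogen. The double bond is drawn (E), with the dimethylamino and formyl groups on opposite sides of it. Two bonds form in this reaction: C8-C3 joins the methyl-bearing carbon of the three-atom unit to the formyl-bearing alkene carbon, and O7-C9 joins the oxygen to the amino-bearing alkene carbon. C3-C9 drops to a single bond, and C8-N1, drawn triple in the reactant, is drawn double in the product. The formal charges on N1 and O7 are absent from the product. In the transition state, the formyl group's carbonyl is s-trans to the reacting C3-C9 double bond. The product, `CN(C)[C@@H:9]1[O:7][N:1]=[C:8](C)[C@H:3]1C=O`, is an isoxazoline, a ring of five atoms made up of O7, N1, C8, C3 and C9. The methyl group stays on C8, which is now the carbon of the ring's carbon-nitrogen double bond. The formyl group ends up on C3, the ring carbon between C8 and C9. The dimethylamino group ends up on C9, so this ring carbon bears both the ring oxygen O7 and the amino nitrogen. C3 and C9 each keep one hydrogen and are the two stereocentres of the drawn product. A card of this reaction's class is counted over 40 reactions that we have computed ourselves, each with a path that joins its two ends; each is, as drawn, a 1,3-dipolar cycloaddition of a nitrile oxide to an alkene; all of them pair a nitrile oxide with an (E)-1,2-disubstituted alkene, come from parent structures in which the group on the nitrile oxide's carbon and the (E) group on the beta carbon of the enal are varied, and have 9 to 11 non-hydrogen atoms in all. Energies are electronic energies at ωB97M-V/def2-TZVP//B3LYP-D3(BJ)/def2-SVP in the gas phase; a barrier counts from the separated molecules. The card's barriers have a median of 11.9 kcal/mol; eight of ten lie between 8.7 kcal/mol and 16.8 kcal/mol. The card's test on itself: each member is left out in turn and given the median of the others; the mean absolute error is 2.6 kcal/mol, and 45% of the estimates lie within two kcal/mol. Made without this reaction, the estimate is 11.9 kcal/mol. The barrier from the calculation itself is 8.7 kcal/mol. That lies at the lower edge of the span of the card's middle eight tenths. At 3.2 kcal/mol too high, the estimate's miss is larger than the card's mean error of 2.6 kcal/mol. At the saddle point, for C8-C3 the card's middle eight tenths run from 2.07 Å to 2.26 Å, the card's estimate is 2.17 Å, the calculated length 2.12 Å; for O7-C9 the card's middle eight tenths run from 2.21 Å to 2.47 Å, the card's estimate is 2.35 Å, the calculated length 2.39 Å. Judged by how far the bond changes have come, the transition state is early.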